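What can be read off the drawing before any number is asked for? The reactant `C[C:1]1=[C:4](C)[C:7](=O)[C:9](C)(C)O1` is a ring of five atoms. C1 bears a methyl group and the ring oxygen and is drawn double-bonded to C4. C4 carries a methyl group of its own and is joined to C7, the carbonyl carbon. C9 bears two methyl groups and stands between C7 and the ring oxygen. The product `C[C:1]1([C:4](C)=[C:7]=O)O[C:9]1(C)C` keeps that oxygen between C1 and C9 in a ring of three atoms, and C4 and C7 now hang outside it as a ketene. To get there, C9-C7 breaks and C9-C1 forms. C1-C4 drops to a single bond, and C7-C4 rises to a double bond. The reacting atoms C1, C4, C7 and C9 make up a ring of four atoms at the transition state.

What would one guess from this alone? The forecaster reasoned that a saturated carbon migrating across a double bond should have no easy route. It thought that the ring oxygen and the two methyl groups on C9 would ease the cleavage somewhat, so the barrier was expected to be tempered yet still large. The forecaster argued that a three-membered ring with a ketene should lie high above the conjugated ketone, so the transition state should come late. The forecaster pictured the old bond at C9 lengthening first, and it reasoned that C9 would swing over to C1 only afterwards. The forecaster concluded that the path should count as two stages under a single transition state.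

Each of these claims needs a quantity to test it, and the quantities need definitions. For the energies, the level is B3LYP-D3(BJ)/def2-SVP in the gas phase and the energies are given in electronic energy, unless something else is named; a barrier is counted from the minimum at the reactant end of the path. For the bonds, by bond order is meant the Wiberg bond order in the IAO basis.

Where do the two bonds at C9 stand in the middle of the change? In the calculation, at 50% of the stretch of the path in which the bonds change the electronic energy at B3LYP-D3(BJ)/def2-SVP in the gas phase is 86.6 kcal/mol above the minimum at the reactant end of the path, with C9-C1 at 1.90 Å (bond order 0.41), C9-C7 at 2.16 Å (0.32). How high is the top itself? The path culminates in a barrier of 87.0 kcal/mol in electronic energy above the minimum at the reactant end of the path at B3LYP-D3(BJ)/def2-SVP in the gas phase. A second functional on the same geometry yields a barrier of 87.6 kcal/mol in electronic energy above the minimum at the reactant end of the path at ωB97M-V/def2-TZVP//B3LYP-D3(BJ)/def2-SVP in the gas phase. On the height, then, the blind forecast of 52.0 kcal/mol for the barrier in electronic energy above the minimum at the reactant end of the path at B3LYP-D3(BJ)/def2-SVP in the gas phase lies 35.0 kcal/mol under the calculated value.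

Where on the path does that top lie? The computed profile shows that the transition state lies at 55% of the stretch of the path in which the bonds change. The blind forecast that the transition state would be late holds: judged by how far the bond changes have come, the transition state is late.

Which of the two bonds at C9 moves first? As to the sequence, the forecast that C9-C7 would change before C9-C1 along the path has the numbers leaning for it: they put C9-C7 ahead, though not by enough on every measure for a firm call. The related question is whether the change comes in separate portions. Concerning the form of the path, the forecast that the path would run in two stages does not hold: the path runs in one stage.

What remains to be known is where the atoms and the energy stand once the bonds are done changing. At the product end, at 100% of the stretch of the path in which the bonds change the electronic energy at B3LYP-D3(BJ)/def2-SVP in the gas phase is 68.5 kcal/mol above the minimum at the reactant end of the path, with C9-C1 at 1.57 Å (bond order 0.88), C9-C7 at 2.50 Å (0.03).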